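What is the barrier of the step `C[C:2](/[CH:3]=[C:5](/C(F)(F)F)[CH:8]=[CH2:1])=[C:6]=O>>C[C:2]1=[CH:3][C:5](C(F)(F)F)=[CH:8][CH2:1][C:6]1=O`, when one saddle point can be quoted as several numbers? One bond has to be made, C6-C1, and none has to be broken outright. The ketene carbon C6 joins the methylene end C1. C6-C2 drops to a single bond, C3-C5 drops to a single bond and C8-C1 drops to a single bond, while C2-C3 rises to a double bond and C5-C8 rises to a double bond. The oxygen stays on C6 as a ring carbonyl. The methyl group stays on C2 and the trifluoromethyl group stays on C5. The product is a six-membered ring ketone. The step drawn here, read from left to right, is a six-electron ring closure of a dienylketene to a cyclohexa-2,4-dienone.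

Three questions are open. How high does the saddle point stand? In which kind of energy is that height quoted? From which minimum is it counted? Barriers are counted from the reactant at its lowest located minimum; unless something else is named they are given in electronic energy, in the gas phase, at ωB97M-V/def2-TZVP//B3LYP-D3(BJ)/def2-SVP. For this step the calculation arrives at a barrier of 10.8 kcal/mol in electronic energy above the reactant at its lowest located minimum at ωB97M-V/def2-TZVP//B3LYP-D3(BJ)/def2-SVP in the gas phase.

Now the kinds of energy, one at a time. The first correction brings a barrier of 10.3 kcal/mol in electronic energy with zero-point energy above the reactant at its lowest located minimum at ωB97M-V/def2-TZVP//B3LYP-D3(BJ)/def2-SVP in the gas phase. Going from electronic energy to electronic energy with zero-point energy at B3LYP-D3(BJ)/def2-SVP in the gas phase moves the barrier, counted from the reactant at its lowest located minimum, by 0.5 kcal/mol, which counts as about the same. The enthalpy of activation is the difference in enthalpy between the saddle point and the reactant, with the zero-point and thermal energy of each included. For this quantity the step has a barrier of 9.7 kcal/mol in enthalpy above the reactant at its lowest located minimum at ωB97M-V/def2-TZVP//B3LYP-D3(BJ)/def2-SVP in the gas phase. Going from electronic energy to enthalpy at B3LYP-D3(BJ)/def2-SVP in the gas phase lowers the barrier, counted from the reactant at its lowest located minimum, by 1.1 kcal/mol. Free energy is the next kind, and here the step has a barrier of 11.0 kcal/mol in free energy (harmonic, 1 atm) above the reactant at its lowest located minimum at ωB97M-V/def2-TZVP//B3LYP-D3(BJ)/def2-SVP in the gas phase. Going from electronic energy to free energy (harmonic, 1 atm) at B3LYP-D3(BJ)/def2-SVP in the gas phase moves the barrier, counted from the reactant at its lowest located minimum, by 0.2 kcal/mol, which counts as about the same. The treatment of the low modes comes next, and it gives a barrier of 11.0 kcal/mol in free energy (low modes after Grimme, 1 atm) above the reactant at its lowest located minimum at ωB97M-V/def2-TZVP//B3LYP-D3(BJ)/def2-SVP in the gas phase. The standard state is the final choice, with a barrier of 11.0 kcal/mol in free energy (harmonic, 1 M) above the reactant at its lowest located minimum at ωB97M-V/def2-TZVP//B3LYP-D3(BJ)/def2-SVP in the gas phase for harmonic modes. The other treatment of the low modes has a barrier of 11.0 kcal/mol in free energy (low modes after Grimme, 1 M) above the reactant at its lowest located minimum at ωB97M-V/def2-TZVP//B3LYP-D3(BJ)/def2-SVP in the gas phase.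

Where does the count begin? The reactant is one molecule, so there are no two partners to separate. The minimum at the reactant end of the path is a starting point of its own, and the same saddle point carries a barrier of 9.9 kcal/mol in electronic energy above the minimum at the reactant end of the path at ωB97M-V/def2-TZVP//B3LYP-D3(BJ)/def2-SVP in the gas phase.

Where does the step lead? The step has a reaction energy in electronic energy between the minima at the two ends of the path at B3LYP-D3(BJ)/def2-SVP in the gas phase that comes to -32.9 kcal/mol. The step also has a reaction energy in electronic energy between the minima at the two ends of the path at ωB97M-V/def2-TZVP//B3LYP-D3(BJ)/def2-SVP in the gas phase that comes to -33.4 kcal/mol.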